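Student: When these two molecules join, in how many ways can the ring close, and what barrier does each way have?

Tutor: Start with the ring of five reacting atoms: `C=C/[CH:5]=[N+:8](\C)[CH2-:9]` brings C5, N8 and C9, and `C/[CH:1]=[CH:3]/CC#N` brings C1 and C3. Read the nitrogen chain atom by atom: C5 carries the vinyl group, N8 carries a methyl group and a formal positive charge, and C9 is a methylene end with a formal negative charge. In the alkene, C1 carries a methyl group and C3 carries a cyanomethyl group. The two alkene carbons can meet the two ends of the chain in two ways.

One way is path 3: `C=C/[CH:5]=[N+:8](\C)[CH2-:9].C/[CH:1]=[CH:3]/CC#N>>C=C[C@@H:5]1[N:8](C)[CH2:9][C@H:1](C)[C@H:3]1CC#N`. Here C5-C3 and C9-C1 form, C5-N8 drops to a single bond, and C3-C1 drops to a single bond. Path 4 makes the same two bonds, and the two paths differ by name: path 3 is endo and gives `C=C[C@H]1[C@H](CC#N)[C@@H](C)CN1C`, while path 4 is exo and gives `C=C[C@H]1[C@@H](CC#N)[C@H](C)CN1C`.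

Paths 2 and 1 pair the ends the other way round: C5-C1 and C9-C3 form. Path 2 is exo and gives `C=C[C@@H:5]1[C@@H:1](C)[C@H:3](CC#N)[CH2:9][N:8]1C`; path 1 is endo and gives `C=C[C@@H:5]1[C@H:1](C)[C@@H:3](CC#N)[CH2:9][N:8]1C`. On paths 3 and 4 the carbon with the cyanomethyl group ends up beside C5, and on paths 2 and 1 the carbon with the methyl group does. Every product is a ring of five atoms with the vinyl group on C5 and a methyl group on N8.

That leaves two open questions. What do the two new bonds measure at each transition state? And what barrier does each path have?

Take the bonds path by path. In the calculation, path 3 reaches its saddle point with lengths of 2.53 Å for C5-C3 and 2.33 Å for C9-C1 at the transition state of path 3. The optimised structure for the exo partner has lengths of 2.59 Å for C5-C3 and 2.26 Å for C9-C1 at the transition state of path 4. Turning to the other pairing, path 2 comes to lengths of 2.49 Å for C5-C1 and 2.34 Å for C9-C3 at the transition state of path 2. Path 1 comes to lengths of 2.45 Å for C5-C1 and 2.36 Å for C9-C3 at the transition state of path 1.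

Now the energies. Here the level is ωB97M-V/def2-TZVP//B3LYP-D3(BJ)/def2-SVP in the gas phase, energies are told in electronic energy and a barrier is measured from the separated molecules, save where something else is named. Path 3 has a -1.4 kcal/mol barrier in electronic energy above the separated molecules at ωB97M-V/def2-TZVP//B3LYP-D3(BJ)/def2-SVP in the gas phase on path 3. Path 4 has a -1.1 kcal/mol barrier in electronic energy above the separated molecules at ωB97M-V/def2-TZVP//B3LYP-D3(BJ)/def2-SVP in the gas phase on path 4. Path 2 has a -1.1 kcal/mol barrier in electronic energy above the separated molecules at ωB97M-V/def2-TZVP//B3LYP-D3(BJ)/def2-SVP in the gas phase on path 2. Path 1 has a -0.2 kcal/mol barrier in electronic energy above the separated molecules at ωB97M-V/def2-TZVP//B3LYP-D3(BJ)/def2-SVP in the gas phase on path 1.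

For the endo and exo paths of the C5-C3 pairing, the barrier in electronic energy above the separated molecules at ωB97M-V/def2-TZVP//B3LYP-D3(BJ)/def2-SVP in the gas phase of path 4 and that of path 3 lie 0.3 kcal/mol apart, which counts as about the same. Path 3 and path 4 lie too close to name a winner. Across the pairings, the barrier in electronic energy above the separated molecules at ωB97M-V/def2-TZVP//B3LYP-D3(BJ)/def2-SVP in the gas phase of path 3 and that of path 2 lie 0.3 kcal/mol apart, which counts as about the same. Within the C5-C1 pairing, the barrier in electronic energy above the separated molecules at ωB97M-V/def2-TZVP//B3LYP-D3(BJ)/def2-SVP in the gas phase on path 1, -0.2 kcal/mol, and that on path 2, -1.1 kcal/mol, are about the same. Between the two endo paths, going from path 1 to path 3 lowers the barrier in electronic energy above the separated molecules at ωB97M-V/def2-TZVP//B3LYP-D3(BJ)/def2-SVP in the gas phase by 1.2 kcal/mol, from -0.2 kcal/mol to -1.4 kcal/mol. The series as a whole covers a range of 1.2 kcal/mol between the lowest and the highest value of the barrier in electronic energy above the separated molecules at ωB97M-V/def2-TZVP//B3LYP-D3(BJ)/def2-SVP in the gas phase in the series.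

What else sets the transition states apart? Take one question at a time. Bond orders are Wiberg bond orders in the IAO basis and charges are IAO charges, at B3LYP-D3(BJ)/def2-SVP. How far have the new bonds come? The transition state is early in all four paths. Look closely at path 1: C9-C3 at the transition state of path 1, 2.36 Å, is shorter than C5-C1, 2.45 Å. In terms of progress, at the transition state of path 1, C9-C3 and C5-C1 are about equally far along.

What charge does the methylene end carry? For the C5-C3 pairing, the calculation has -0.25 e on C9 at the transition state of path 3 and -0.24 e on C9 at the transition state of path 4. For the other pairing, it has -0.25 e on C9 at the transition state of path 2 and -0.27 e on C9 at the transition state of path 1.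

Last, what about the four products? In rising order of the reaction energy in electronic energy between the separate, relaxed molecules of the two sides at ωB97M-V/def2-TZVP//B3LYP-D3(BJ)/def2-SVP in the gas phase: path 2, -71.1 kcal/mol, and path 3, -70.8 kcal/mol, about the same; path 1, -68.4 kcal/mol, and path 4, -68.1 kcal/mol, about the same.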